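`FC(F)(F)[C:3]([C@H:5](F)[CH2:4][CH:9]=[CH2:8])=[CH2:2]`

Start with what sits on the reacting atoms. C5 carries a fluorine and a hydrogen, and it is bonded to C3 and to the methylene C4. C3 carries the trifluoromethyl group and a double bond to the methylene end C2. C4 is bonded to C9, which is double-bonded to the methylene end C8. Here is the step as drawn: `FC(F)(F)[C:3]([C@H:5](F)[CH2:4][CH:9]=[CH2:8])=[CH2:2]>>FC(F)(F)/[C:3](=[CH:5]\F)[CH2:2][CH2:8][CH:9]=[CH2:4]`. What changes? C8-C2 forms and C4-C5 breaks. C9-C4 rises to a double bond, and C8-C9 drops to a single bond. C5-C3 rises to a double bond, and C3-C2 drops to a single bond. The step drawn here, read from left to right, is a Cope rearrangement.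

How high should the barrier be, from these structures alone? The forecaster reasoned that the barrier should sit close to that of the same rearrangement without substituents. It reasoned that the fluorine on C5 should lower the barrier a little. It argued that the trifluoromethyl group should have a small effect on the central carbon of an allyl fragment. And the energy of the whole step? The forecaster expected the gain in alkene substitution to favour the product. It reasoned that moving fluorine from a saturated carbon to a vinyl position should cost some stability. It concluded that the two effects should partly cancel and that the step should end downhill.

Now to the calculation. For the energies ahead, unless the sentence names something else, read every energy as electronic energy at ωB97M-V/def2-TZVP on geometries from B3LYP-D3(BJ)/def2-SVP in the gas phase and every barrier as measured from the reactant at its lowest located minimum. How high is the saddle point, then? The climb comes out as a 37.5 kcal/mol barrier above the reactant at its lowest located minimum, in electronic energy at ωB97M-V/def2-TZVP//B3LYP-D3(BJ)/def2-SVP in the gas phase. The blind forecast of 31.0 kcal/mol for the barrier in electronic energy above the reactant at its lowest located minimum at ωB97M-V/def2-TZVP//B3LYP-D3(BJ)/def2-SVP in the gas phase lies 6.5 kcal/mol under the calculated value.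

Does the barrier stay the same when you change the level? Keeping the structures of the saddle point and of the minima on both sides as B3LYP-D3(BJ)/def2-SVP gave them, the barrier in electronic energy above the reactant at its lowest located minimum in the gas phase is 32.3 kcal/mol at B3LYP-D3(BJ)/def2-SVP, 33.8 kcal/mol at B3LYP-D3(BJ)/def2-TZVP, 35.0 kcal/mol at M06-2X/6-311+G(d,p), 31.0 kcal/mol at PBE0-D3(BJ)/def2-SVP and 37.5 kcal/mol at ωB97M-V/def2-TZVP. You are looking at one saddle point under five levels. How do the others stand against the level that made the geometries? With B3LYP-D3(BJ)/def2-SVP as the reference, B3LYP-D3(BJ)/def2-TZVP//B3LYP-D3(BJ)/def2-SVP gives a barrier, counted from the reactant at its lowest located minimum, that is 1.5 kcal/mol higher, in electronic energy in the gas phase. Next, with B3LYP-D3(BJ)/def2-SVP as the reference, M06-2X/6-311+G(d,p)//B3LYP-D3(BJ)/def2-SVP gives a barrier, counted from the reactant at its lowest located minimum, that is 2.7 kcal/mol higher, in electronic energy in the gas phase. And in the other direction, with B3LYP-D3(BJ)/def2-SVP as the reference, PBE0-D3(BJ)/def2-SVP//B3LYP-D3(BJ)/def2-SVP gives a barrier, counted from the reactant at its lowest located minimum, that is 1.3 kcal/mol lower, in electronic energy in the gas phase.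

Where does the step lead? The path ends at a reaction energy of 1.4 kcal/mol between the minima at the two ends of the path, in electronic energy at ωB97M-V/def2-TZVP//B3LYP-D3(BJ)/def2-SVP in the gas phase. The calculation also holds a reaction energy of 0.2 kcal/mol between the minima at the two ends of the path, in electronic energy at B3LYP-D3(BJ)/def2-SVP in the gas phase. A third figure is a reaction energy of 3.2 kcal/mol between the reactant and the product, each at its lowest located minimum, in electronic energy at ωB97M-V/def2-TZVP//B3LYP-D3(BJ)/def2-SVP in the gas phase. On the energy of the whole step, the blind forecast of -3.0 kcal/mol for the reaction energy in electronic energy between the reactant and the product, each at its lowest located minimum at ωB97M-V/def2-TZVP//B3LYP-D3(BJ)/def2-SVP in the gas phase lies 6.2 kcal/mol under the calculated value.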